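The forecaster had the drawn structures, the bonds that change, and the method to be used; it had no geometry and no energy from the calculation. What the drawings show is plain enough. Partner A is `[CH2-:7][N+:5]#[C:9]c1ccc(OC)cc1`, which bears N5, C7 and C9, and partner B is `[CH2:1]=[CH:6]OC`, which bears C1 and C6. Partner A carries a formal negative charge on its methylene carbon C7 and a formal positive charge on N5, and C9 bears the methoxyphenyl ring. Partner B is a vinyl ether with the methoxy group on C6 and an unsubstituted methylene end at C1. In the product C9-C6 is a new bond and C7-C1 is a new bond, so a five-membered ring closes, `COc1ccc(C2=NCC[C@@H]2OC)cc1`.

From that starting point the forecaster reasoned that a dipole of this kind would react fastest with alkenes poor in electrons. It thought that the alkoxy group of the vinyl ether would weaken the main orbital interaction, so the barrier should sit above that of an acrylate partner. The forecaster argued that the barrier should still stay moderate because the dipole was thought to be very reactive. It expected the methoxyphenyl group to stabilise the dipole a little and so to add somewhat to the climb.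

On geometry, the forecaster judged C7 to be the more nucleophilic end of the dipole (probably a mistake, since in a nitrile ylide that end is usually the nitrile carbon, here C9) and C1 the open end of the alkene. It therefore expected C7-C1 to be the shorter of the two contacts at the saddle point, and it expected C9-C6 to be the longer one. The forecaster reasoned that both contacts would still be long and the dipole only slightly bent, so the transition state should come early on the path.

Now to the optimised saddle point, which has a single imaginary frequency of 386i cm-1. On the side of the aryl-bearing carbon it shows a C9-C6 distance of 2.35 Å at the transition state. On that distance, the forecast of 2.60 Å for C9-C6 was 0.25 Å too long. At the methylene ends the structure has a C7-C1 distance of 2.49 Å. The forecast of 2.22 Å for C7-C1 was 0.27 Å too short. Setting the two side by side, C7-C1 at the transition state, 2.49 Å, is longer than C9-C6, 2.35 Å.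

Distances are one measure of how far a bond has come; bond orders are another. For what comes next, the charges are IAO charges and the bond orders are of Wiberg's kind, in the IAO basis, at B3LYP-D3(BJ)/def2-SVP. By that measure, the bond order of C9-C6 at the transition state, 0.26, and that of C7-C1, 0.26, are about the same. The alkene bond is still recognisable, C6-C1 with a bond order of 1.61 at the transition state, and within the dipole the calculation has C7-N5 with a bond order of 1.44. Counted as progress, on average the two forming bonds stand at 26% of their change in bond order. Regarding the place of the saddle point on the path, the blind forecast that the transition state would be early holds: the transition state is early.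

What does it cost to get there? One convention covers the energies: what follows is electronic energy at M06-2X/def2-TZVP on geometries from B3LYP-D3(BJ)/def2-SVP in the gas phase wherever nothing else is named, with each barrier counted from the separated molecules. Bending and stretching the two molecules into their saddle-point shapes has a price, and the electronic distortion energy of partner A at B3LYP-D3(BJ)/def2-SVP in the gas phase, 13.6 kcal/mol, is larger than that of partner B, 5.9 kcal/mol. Against that stands an electronic interaction energy of -13.5 kcal/mol between the two distorted partners at the transition state at B3LYP-D3(BJ)/def2-SVP in the gas phase. The ring closure as a whole shows a reaction energy in electronic energy between the separate, relaxed molecules of the two sides at M06-2X/def2-TZVP//B3LYP-D3(BJ)/def2-SVP in the gas phase that comes to -68.8 kcal/mol. The height of the saddle point depends on the functional used: with the saddle point and the minima on both sides kept as optimised at B3LYP-D3(BJ)/def2-SVP, the barrier in electronic energy above the separated molecules in the gas phase comes to 6.1 kcal/mol at B3LYP-D3(BJ)/def2-SVP, 12.2 kcal/mol at B3LYP/6-31G(d), 5.3 kcal/mol at PBE0-D3(BJ)/def2-SVP, 10.9 kcal/mol at ωB97X-D/def2-TZVP and 10.1 kcal/mol at M06-2X/def2-TZVP. As for the height, the blind forecast of 12.0 kcal/mol for the barrier in electronic energy above the separated molecules at M06-2X/def2-TZVP//B3LYP-D3(BJ)/def2-SVP in the gas phase was 1.9 kcal/mol too high, which counts as a hit.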